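`CS[C:6]([O:8][CH2:9][C:2](OC(C)=O)=[CH2:1])=[S:4]>>CS[C:6](=[O:8])[S:4][CH2:1][C:2](OC(C)=O)=[CH2:9]`

`COC[C:2](=[CH2:1])[CH2:9][O:8][C:6](SC)=[S:4]>>COC[C:2]([CH2:1][S:4][C:6](SC)=[O:8])=[CH2:9]`

One class holds both reactions shown: taken from left to right as drawn, either one is a [3,3] rearrangement of an O-allylic thiono compound to the S-allylic thiolo compound, drawn as one step.

The two reactions differ in a single group on C2: the acetoxy member carries an acetoxy group there, joined through its oxygen, and the methoxymethyl member carries a methoxymethyl group, joined through its methylene carbon. On the left-hand side of each reaction, C2 is doubly bonded to the terminal methylene C1 and singly bonded to the methylene C9; C9 carries O8, and O8 is bonded to C6, which bears S4 as a thiocarbonyl sulfur. On the right-hand side, C1 carries S4, C6 bears O8 as a carbonyl oxygen, and C2 and C9 share the terminal double bond. For both reactions, the right-hand side has the new bond S4-C1, and O8-C9 is lost. C6-O8 rises to a double bond, as does C9-C2. S4-C6 drops to a single bond, as does C2-C1. The changed group stands on C2 on each side. C2 is itself an atom whose bonds change, and it is bonded to C1 and to C9 on each side.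

The structures of reactants and products were optimised once, at B3LYP-D3(BJ)/def2-SVP, and their harmonic frequencies come from that level too; two reaction energies within 1.0 kcal/mol of each other are too close to call; otherwise the more negative one is named as the lower; neither the level nor the medium changes: each number is a reaction energy at B3LYP-D3(BJ)/def2-SVP in the gas phase; for both members the reaction energy is taken between the reactant and the product, each at its lowest located minimum, right-hand side less left-hand side; zero-point correction means adding, for each molecule, the energy that its harmonic vibrations keep at absolute zero.

For the reaction energy in electronic energy the calculation returns -15.0 kcal/mol for the acetoxy member and -12.9 kcal/mol for the methoxymethyl member: the acetoxy member is lower in reaction energy by 2.1 kcal/mol.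

In the zero-point-corrected energy, -15.8 kcal/mol is computed as the reaction energy of the acetoxy member, -14.0 kcal/mol as that of the methoxymethyl member; the acetoxy member's reaction energy is the lower of the two, by 1.8 kcal/mol.

The difference, the methoxymethyl member's reaction energy less the acetoxy member's, is itself a reaction energy: that of a formal exchange, the methoxymethyl member's reaction run forwards and the acetoxy member's run backwards.

On going from electronic energy to the zero-point-corrected energy the reaction energy of the acetoxy member shifts by -0.8 kcal/mol, the one of the methoxymethyl member by -1.1 kcal/mol; the difference was +2.1 kcal/mol and becomes +1.8 kcal/mol: a change of 0.3 kcal/mol.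

Within the class (143 counted pairs from 121 reactions), this change of the kind of energy shifts a reaction energy by 0.9 kcal/mol and the difference within a pair by 0.1 kcal/mol, median sizes; in eight pairs out of ten the difference changes by at most 0.2 kcal/mol; a lower member is named in electronic energy in 64 pairs; in the zero-point-corrected energy that member stays lower in 60, gives way in none, and the call is too close in 4; this pair is part of that count.

If the pair is a new one of this class, take the difference in the zero-point-corrected energy to be its value in electronic energy: within 0.2 kcal/mol of that value eight times out of ten; the lower member stays the lower in 60 of 64 pairs that can be ranked; for a single reaction energy the median shift is 0.9 kcal/mol, two times the difference's 0.1 kcal/mol or more; the 0.2 kcal/mol reflects how the differences scatter, not how accurate the harmonic treatment is.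

For this pair the rule is off by 0.3 kcal/mol, a miss outside the 0.2 kcal/mol that covers eight pairs in ten; the acetoxy member stays the lower member, in electronic energy and in the zero-point-corrected energy.

How often such an estimate holds was counted on some computed cases of the class; for further cases it may hold less often.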